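The groups on the reacting atoms can be read straight off the drawing: `[H]/N=C\[N+:6](N)=[C-:7]\[H].C=[CH:5]C>>[H]/N=C\[N:6](N)[CH2:7][C:5](=C)C`. Steps of two public data sets, computed anew, with the same pattern of forming, breaking and order-changing bonds between the same elements make up its class.

Take the left-hand molecule, `[H]/[C-:7]=[N+:6](N)/C=N\[H]`. Its reacting carbon, C7, bears one hydrogen and a formal negative charge. C7 is double-bonded to N6, which bears a formal positive charge. N6 carries two other groups: an amino group, joined through a nitrogen-nitrogen bond, and a one-carbon imine group, whose carbon bears one hydrogen and is double-bonded to a nitrogen with a hydrogen of its own. The right-hand molecule, `C=[CH:5]C`, is propene. Its reacting carbon, C5, is the middle carbon of the chain. C5 bears the hydrogen H5 and a methyl group, and it is double-bonded to the methylene end.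

Among these atoms, two bonds form and one breaks: C7-H5 forms, C7-C5 forms and C5-H5 breaks. C7 thus inserts into the C5-H5 bond, taking up both of its atoms. C7-N6 drops to a single bond, and the formal charges on C7 and N6 are gone. At the saddle point, C7, H5 and C5 form a three-membered ring, and C7-N6 lies outside it.

The product, `[H]/N=C\[N:6](N)[CH2:7][C:5](=C)C`, is neutral. C7 is now a methylene carbon with two hydrogens, standing between N6 and C5. C5 bears C7 where H5 stood, beside its methyl group and its methylene end. N6 bears the amino group, the imine group and C7, each by a single bond.

Barriers from the separated molecules, in electronic energy, in the gas phase, on geometries optimised at B3LYP-D3(BJ)/def2-SVP. At B3LYP/def2-SVP this step's barrier is 19.5 kcal/mol, at B3LYP-D3(BJ)/def2-SVP 13.7 kcal/mol: a move by -5.8 kcal/mol. Its class, 48 steps computed alike, has a median of -4.5 kcal/mol for that change, with eight of ten from -6.2 kcal/mol to -3.6 kcal/mol: this step lies inside that span. The barrier at B3LYP/def2-SVP with the class's median added came within 1.7 kcal/mol of the barrier at B3LYP-D3(BJ)/def2-SVP in eight of ten or more of these steps: allow for as much on a next step of the class. On this step itself 19.5 kcal/mol with the median added gives 15.0 kcal/mol, 1.3 kcal/mol from the 13.7 kcal/mol at B3LYP-D3(BJ)/def2-SVP: within that allowance; without the median added the miss is 5.8 kcal/mol; this step is itself among the 48 steps counted.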